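Start with the groups in `CO/[CH:4]=[CH:3]/[C:6](C)=[N+:1]=[N-:7]>>CO[C@@H:4]1[CH:3]=[C:6](C)[N:1]=[N:7]1`: a methoxy group sits on C4, at the far end of the alkene, and a methyl group sits on C6, the carbon that carries the diazo unit. The step drawn here, read from left to right, is a 1,5-electrocyclisation of a vinyldiazo compound to a 3H-pyrazole. The reactant `CO/[CH:4]=[CH:3]/[C:6](C)=[N+:1]=[N-:7]` is an open chain whose atoms of interest run C4, C3, C6, N1, N7, so its two ends are C4 and N7. In it, C4 and C3 share a double bond, C3 and C6 a single bond, and C6 and N1 a double bond. As drawn, N1 bears a formal positive charge and N7 a formal negative charge. The product `CO[C@@H:4]1[CH:3]=[C:6](C)[N:1]=[N:7]1` is a five-membered ring with two neighbouring nitrogens and no formal charges. The new bond is C4-N7, joining the two ends of the chain and closing that ring. C4-C3 drops to a single bond. C3-C6 rises to a double bond. C6-N1 drops to a single bond. C4, which holds the methoxy group, is a stereocentre in the product, with one configuration drawn. Throughout this class one molecule becomes another; a single level serves throughout, B3LYP-D3(BJ)/def2-SVP in the gas phase, for geometries and harmonic frequencies too; both reaction energies are taken between the reactant and the product, each at its lowest located minimum, the reactant side's energy being taken off the product side's; ideal gases, 1 atm for each species, 298.15 K: so the free energies are defined; the entropy term is the step's change of entropy times minus the temperature, and entropy that is lost gives that term a plus sign. For this step the calculation gives a reaction energy of -1.7 kcal/mol in electronic energy and of -0.2 kcal/mol in free energy: its correction is +1.5 kcal/mol. The number of molecules stays the same, so translation and nearly all rotation carry over: the entropy term alone comes to +1.5 kcal/mol. Over 17,607 computed steps of every class in which one molecule becomes another (up to 26 non-hydrogen atoms), the median correction is +0.1 kcal/mol, four in five from -1.6 kcal/mol to +3.1 kcal/mol; for a step whose class is not counted, that gives the rule by the count of molecules: the electronic reaction energy as it stands, margin 3.0 kcal/mol. The 99 steps counted for this class have their median correction at +1.8 kcal/mol, and four in five of the corrections lie between +1.0 kcal/mol and +2.4 kcal/mol; this step's own correction lies inside that range. The class's rule gives a further step's reaction energy in free energy as its electronic reaction energy plus 1.8 kcal/mol, and its margin is 0.8 kcal/mol, that range's farthest reach from its median, which covers at least four in five of the counted steps; the two margins come from how far the corrections scatter; the error of the level itself is in neither. Here the rule by the count of molecules leaves -1.7 kcal/mol as it stands, and the calculation gives -0.2 kcal/mol: a gap of 1.5 kcal/mol, inside that rule's margin of 3.0 kcal/mol. Worked with the class's median, -1.7 kcal/mol plus 1.8 kcal/mol comes to 0.1 kcal/mol, which lies 0.3 kcal/mol from the computed -0.2 kcal/mol, inside the class's margin of 0.8 kcal/mol; on this step the class's rule is the closer of the two. This step's electronic reaction energy is better taken from ωB97M-V/def2-TZVP, which on the same geometries gives -11.5 kcal/mol.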